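`COc1cccc([N:3]=[N+:5]=[N-:4])c1.C/[CH:1]=[CH:6]\C=O`

Five atoms form the ring in which the bonds change: N3, N5, N4, C6 and C1. Take none of them on trust; read each one off the drawing. The reaction as drawn is `COc1cccc([N:3]=[N+:5]=[N-:4])c1.C/[CH:1]=[CH:6]\C=O>>COc1cccc([N:3]2[N:5]=[N:4][C@H:6](C=O)[C@@H:1]2C)c1`. As drawn, from left to right, this step is a 1,3-dipolar cycloaddition of an azide to an alkene.

N3 is the azide nitrogen that carries the aromatic ring, and that ring also bears a methoxy group. N4 is the terminal nitrogen of the azide, and N5 stands between N3 and N4. C1 carries the methyl group of the alkene and C6 carries its aldehyde group. Two bonds form, N3-C1 and N4-C6, and they close a new ring of five members. C1-C6 drops to a single bond, and N3-N5 drops to a single bond too. N5-N4 is drawn double on both sides. The shape of the transition state is s-cis: the carbonyl oxygen on C6 stands on the same side of its bond to C6 as the double bond C1-C6.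

A sceptic wants the terms fixed ahead of any figure. Unless something else is named, an energy here is an electronic energy at B3LYP-D3(BJ)/def2-SVP in the gas phase and a barrier is counted from the complex of the two partners. Charges are IAO charges and bond orders are Wiberg bond orders in the IAO basis.

Now the two new contacts, N3 to C1 and N4 to C6. How long are they on the climb, and how strongly bonded? 24% of the way along the stretch of the path in which the bonds change, the electronic energy at B3LYP-D3(BJ)/def2-SVP in the gas phase lies 17.3 kcal/mol above the complex of the two partners; N3-C1 measures 2.29 Å (bond order 0.16), N4-C6 measures 2.44 Å (0.12).

Where, on that same stretch, does the transition state lie? The transition state comes at 47% of the stretch of the path in which the bonds change. What do N3-C1 and N4-C6 measure at that place? 47% of the way along the stretch of the path in which the bonds change, the electronic energy at B3LYP-D3(BJ)/def2-SVP in the gas phase lies 21.1 kcal/mol above the complex of the two partners; N3-C1 measures 2.06 Å (bond order 0.38), N4-C6 measures 2.18 Å (0.34).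

How high is the barrier, and what does a second level of theory make of it? The calculation finds a barrier that comes to 21.1 kcal/mol in electronic energy above the complex of the two partners at B3LYP-D3(BJ)/def2-SVP in the gas phase. Beside it stands a barrier that comes to 24.1 kcal/mol in electronic energy above the complex of the two partners at ωB97M-V/def2-TZVP//B3LYP-D3(BJ)/def2-SVP in the gas phase.

How much of their change in bond order have N3-C1 and N4-C6 made at the transition state? The two forming bonds have made 37% of their change in bond order at the transition state, on average: by that measure (under 40% early, over 60% late) it is early; where it lies on the way, in per cent of the stretch, is another measure. The path has a single stage.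

One more check on N3-C1 and N4-C6: what do they measure at the close of the stretch? 100% of the way along the stretch of the path in which the bonds change, the electronic energy at B3LYP-D3(BJ)/def2-SVP in the gas phase lies 5.5 kcal/mol below the complex of the two partners; N3-C1 measures 1.54 Å (bond order 0.91), N4-C6 measures 1.56 Å (0.92). The path goes on beyond the point at 100% of that stretch: the energy there is still 7.5 kcal/mol above the minimum at the product end of the path. The calculation gives a -13.0 kcal/mol reaction energy in electronic energy between the minima at the two ends of the path at B3LYP-D3(BJ)/def2-SVP in the gas phase.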